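`N#Cc1cc[c:1](-[c:5]2[n:4][o:2][c:7](=O)[o:3]2)cc1>>N#Cc1cc[c:1]([N:4]=[C:5]=[O:3])cc1.O=[C:7]=[O:2]`

`O=[c:7]1[o:2][n:4][c:5](-[c:1]2ccccn2)[o:3]1>>O=[C:7]=[O:2].c1cc[c:1]([N:4]=[C:5]=[O:3])nc1`

The two reactions shown share their class: either one, taken from left to right as drawn, is a loss of carbon dioxide from a dioxazolone to an isocyanate (the Lossen type).

The same five-membered dioxazolone ring stands on the left-hand side of both the 4-cyanophenyl member and the 2-pyridyl member, and one six-membered ring hangs from it by a single bond. That left-hand side is one molecule in each member. The right-hand side is two molecules: carbon dioxide and an isocyanate that carries the six-membered ring. Reading the labels, the ring atoms of the dioxazolone are C5, N4, O2, C7 and O3, and C1 is the atom of the six-membered ring that is attached to C5. The bonds that change are the same in both members. C1-N4 is new on the right-hand side. C1-C5, N4-O2 and C7-O3 are gone. O2-C7 rises to a double bond in carbon dioxide, and C5-O3 rises to a double bond in the isocyanate, where N4 stands between C1 and C5. The one group changed is the six-membered ring. It sits on C5 on the left-hand side and on N4 on the right-hand side, and C1, its attachment atom, is itself an atom whose bonds change. In the 2-pyridyl member the ring nitrogen stands next to C1; in the 4-cyanophenyl member the cyano group stands further off, on the ring carbon opposite C1.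

The four numbers rest on the structures optimised at B3LYP-D3(BJ)/def2-SVP, on which the harmonic frequencies are computed at the same level; a difference of 1.0 kcal/mol or less is too close to call; above that, the lower reaction energy is the more negative or less positive one; either member's reaction energy is a difference between the separate, relaxed molecules of the two sides: right-hand side less left-hand side; neither the level nor the medium changes: each number is a reaction energy at B3LYP-D3(BJ)/def2-SVP in the gas phase; free energy is meant at 298.15 K, with each molecule as an ideal gas at 1 atm; one molecule ends as two in both reactions: translation and rotation are gained at the cost of vibration, a gain of entropy that the free energy counts and the electronic energy does not. In electronic energy the 4-cyanophenyl member shows a reaction energy of -42.8 kcal/mol, the 2-pyridyl member one of -47.1 kcal/mol; the difference comes to 4.3 kcal/mol, and the lower value belongs to the 2-pyridyl member. The 4-cyanophenyl member has a reaction energy of -56.8 kcal/mol in free energy, the 2-pyridyl member one of -60.8 kcal/mol; the difference comes to 4.0 kcal/mol, and the lower value belongs to the 2-pyridyl member. On paper, the 2-pyridyl member's reaction forwards and the 4-cyanophenyl member's backwards add up to an exchange, whose energy is the 2-pyridyl member's reaction energy less the 4-cyanophenyl member's. As the kind of energy changes, the 4-cyanophenyl member's reaction energy shifts by -14.0 kcal/mol, the 2-pyridyl member's by -13.7 kcal/mol; the difference between the two changes by 0.3 kcal/mol, from -4.3 kcal/mol to -4.0 kcal/mol. For this class the count runs over 269 pairs, which draw on 190 reactions: by size, reaction energies shift by 14.1 kcal/mol in the median and differences change by 0.3 kcal/mol; eight in ten differences change by no more than 0.6 kcal/mol; a lower member can be named in electronic energy in 104 pairs: in free energy the same member is lower in 93, the other in none, and the call is too close in 11; this pair was itself counted. For a pair of the class that was not counted, the difference in electronic energy serves as the estimate in free energy, to within 0.6 kcal/mol eight times out of ten; the lower member stays the lower in 93 of 104 pairs that can be ranked; the 0.3 kcal/mol of a difference compares with 14.1 kcal/mol for a reaction energy on its own: at least double; the counts compare one setting with the other and give no verdict on the harmonic treatment. In this pair the difference changes by 0.3 kcal/mol, within the rule's 0.6 kcal/mol; and the 2-pyridyl member keeps the lower reaction energy from electronic energy to free energy.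

How often such an estimate holds was counted on some computed cases of the class; for further cases it may hold less often.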